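Question: for the shift of the cyano group in `[H]/[N:3]=[C:5](\N)[C:4](=C)[C:7]#N` from carbon to nitrogen, how high is the barrier, and how does that number move when the level of theory is changed?

Answer. At the saddle point the reacting atoms N3, C5, C4 and C7 form a ring of four atoms. In the reactant, written with labels as `[H]/[N:3]=[C:5](\N)[C:4](=C)[C:7]#N`, C5 carries an amino group and the imine nitrogen N3, and it is joined to C4. C4 bears a terminal methylene group and the cyano carbon C7. The product is `C=[C:4]=[C:5](N)[NH:3][C:7]#N`. Reading one structure against the other, N3-C7 forms and C4-C7 breaks, so the cyano group leaves C4 and arrives at N3 in the same step. C5-N3 drops to a single bond, and C5-C4 rises to a double bond. C4 now holds two double bonds, one to the methylene carbon and one to C5, while N3 keeps its hydrogen.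

The saddle point and the minima on both sides of it were optimised at B3LYP-D3(BJ)/def2-SVP; each other level is a single point on those geometries. What is open? How high is the climb to the four-atom ring at each level? What is the energy of the product against the reactant?

On the convention: what follows is electronic energy at B3LYP-D3(BJ)/def2-SVP in the gas phase wherever nothing else is named, with each barrier counted from the minimum at the reactant end of the path. For the climb, with the saddle point and the minima on both sides kept as optimised at B3LYP-D3(BJ)/def2-SVP, the barrier in electronic energy above the minimum at the reactant end of the path in the gas phase comes to 69.4 kcal/mol at M06-2X/def2-TZVP, 69.3 kcal/mol at ωB97M-V/def2-TZVP and 64.2 kcal/mol at B3LYP-D3(BJ)/def2-SVP.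

Next comes the product end. At the geometry's own level the calculation gives a reaction energy of 29.0 kcal/mol in electronic energy between the minima at the two ends of the path at B3LYP-D3(BJ)/def2-SVP in the gas phase. The first of the two other functionals gives a reaction energy of 28.6 kcal/mol in electronic energy between the minima at the two ends of the path at M06-2X/def2-TZVP//B3LYP-D3(BJ)/def2-SVP in the gas phase. The second gives a reaction energy of 30.5 kcal/mol in electronic energy between the minima at the two ends of the path at ωB97M-V/def2-TZVP//B3LYP-D3(BJ)/def2-SVP in the gas phase.

Now the shifts of the barrier against the geometry's own level. According to the calculation, going from B3LYP-D3(BJ)/def2-SVP to M06-2X/def2-TZVP//B3LYP-D3(BJ)/def2-SVP, in electronic energy in the gas phase, raises the barrier, counted from the minimum at the reactant end of the path, by 5.3 kcal/mol. Likewise, going from B3LYP-D3(BJ)/def2-SVP to ωB97M-V/def2-TZVP//B3LYP-D3(BJ)/def2-SVP, in electronic energy in the gas phase, raises the barrier, counted from the minimum at the reactant end of the path, by 5.1 kcal/mol.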